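A: Two rings meet in `c1cc(Br)ccc1-c1[cH:3][c:8](-[c:6]2[n:4]([CH3:7])cc[cH:2]2)[c:1](c([nH]1)=O)C#N`, molecule A: a six-membered pyridone ring, carrying a para-bromophenyl group, is joined through C8 to C6 of a five-membered pyrrole ring by one single bond.

B: In `O=C(/C=C/c1cccc(N(C(C2CCCCC2)=O)Cc2c[cH:11][c:14](-[c:15]3[cH:9]cc(N(C)C)c[c:13]3[CH3:16])[c:12](C#N)c2)c1)OC`, molecule B, two six-membered benzene rings are joined by the single bond C15-C14. The ring of C15 holds a dimethylamino group opposite that bond. The ring of C14 holds, opposite that bond, a methylene group leading to an amide nitrogen, and that nitrogen carries a cyclohexanecarbonyl group and a phenyl ring with a methyl acrylate arm.

A: Where do the numbers come from?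

B: The source of energies and geometries is a neural network potential named OrbMol v2.

A: And what moves?

B: The step, each time, is the passage of two joined aromatic rings through a common plane.

A: What is alike at the moving part?

B: Each bond has four ring neighbours. On the six-membered ring bearing the nitrile, one neighbour holds that group and the other holds a hydrogen. On the partner ring, one neighbour holds a methyl group and the other holds a hydrogen.

A: And what differs there?

B: The partner ring of molecule A has five members and its methyl group sits on the ring nitrogen. The partner ring of molecule B has six members and its methyl group sits on a ring carbon.

A: Take molecule A atom by atom.

B: Next to the axis of molecule A, C1 bears a cyano group, C3 bears a hydrogen, N4 bears a methyl group and C2 bears a hydrogen. In the flat form of molecule A N4 lines up with C3, and C2 with C1.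

A: And the angle along the way?

B: At the saddle point the twist of one ring against the other of molecule A comes to 0°; it is about 45° before the turn and about 45° after the turn. Where N4 of molecule A passes C3, the nearest approach is H7···H3 at 2.00 Å.

A: Now molecule B, atom by atom.

B: Around C15-C14 of molecule B, C13 bears a methyl group, C9 bears a hydrogen, C12 bears a cyano group and C11 bears a hydrogen. Going through the plane brings C13 of molecule B past C11 and C9 past C12.

A: And its angle?

B: Before the turn the angle between the two ring planes of molecule B is about 60°, at the transition state 1°, after the turn about 70°. At the transition state, where C13 of molecule B meets C11, H16···H11 is down to 1.90 Å.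

A: What about the energies?

B: Barriers count from the first minimum, as gas-phase electronic energy. The calculation finds a 4.9 kcal/mol barrier for molecule A and a barrier of 13.1 kcal/mol for molecule B. A single starting conformer stands behind each barrier.

A: How do the ends of each turn compare?

B: The end minus the start of molecule A is 0.0 kcal/mol, too little to call one the lower. The end of molecule B lies at 0.5 kcal/mol against the start, which counts as level.

A: Set the two barriers side by side.

B: From molecule A to molecule B the barrier goes up by 8.2 kcal/mol.

A: The bromophenyl group and the amide arm sit at the outer ends of their rings.

B: The molecules differ in more than the groups next to the axis.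

A: How many saddle points did you locate?

B: Each molecule has one located saddle point here, and more may exist.

A: And what stands behind the energies?

B: The potential approximates ωB97M-V in def2-TZVPD.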